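`c1ccc([C:5]#[N+:4][CH2-:6])cc1.c1coc([C:1]#[CH:8])c1`

Reading the drawing, for later me. A phenyl ring sits on C5 of the ylide, and a furan ring, attached through the carbon next to its oxygen, sits on C1 of the alkyne: `c1ccc([C:5]#[N+:4][CH2-:6])cc1.c1coc([C:1]#[CH:8])c1>>c1ccc([C:5]2=[N:4][CH2:6][C:1](c3ccco3)=[CH:8]2)cc1`. The step drawn here, read from left to right, is a 1,3-dipolar cycloaddition of a nitrile ylide to an alkyne.

The molecule on the left is a chain of three atoms, C5, N4 and C6, with the phenyl ring at one end and a methylene group at the other. As drawn, it has a triple bond from C5 to N4, a formal plus charge on N4 and a formal minus charge on C6. The second molecule is the furan ring with an ethynyl group on it: C1 carries the ring, and C8, at the open end of the triple bond, carries one hydrogen. The right-hand side is one molecule. Its central ring is five-membered, made of four carbons and one nitrogen, and it bears the phenyl and furan rings as substituents. Two bonds form: C5-C8 joins the phenyl-bearing carbon to the hydrogen-bearing end of the alkyne, and C6-C1 joins the methylene carbon to the furan-bearing carbon. No pair of atoms loses its bond altogether. C8-C1 drops to a double bond from the triple bond of the alkyne. The link from C5 to N4 is drawn double in the product, and the formal charges on N4 and C6 are gone. In the product, C1 has C8, C6 and the furan ring as neighbours, while C5 has N4, C8 and the phenyl ring.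

All energies are electronic energies in the gas phase; a reaction energy is the difference between the separate, relaxed molecules of the two sides; both levels are run on one set of geometries, from B3LYP-D3(BJ)/def2-SVP. From B3LYP/def2-SVP to B3LYP-D3(BJ)/def2-SVP this step's reaction energy goes from -90.9 kcal/mol to -97.6 kcal/mol; that is a shift of -6.7 kcal/mol. For this class (296 counted steps), the shift has its median at -7.3 kcal/mol; -9.4 kcal/mol to -5.8 kcal/mol holds eight of ten; this step, one of those counted, lies inside that span. For a further step in this class, the reaction energy at B3LYP-D3(BJ)/def2-SVP is estimated as the one at B3LYP/def2-SVP less 7.3 kcal/mol, usually to within 2.1 kcal/mol (how far that span reaches from its median); it is the shift's spread that the margin measures: how near either level comes to the true value is another matter. For this step the rule yields -90.9 kcal/mol less 7.3 kcal/mol, that is -98.2 kcal/mol; the value computed at B3LYP-D3(BJ)/def2-SVP is -97.6 kcal/mol; the difference, 0.6 kcal/mol, is inside the margin.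

How often such an estimate holds was counted on some computed cases of the class; for further cases it may hold less often.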